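`C[C:8]1=[CH:7][CH:9]=[C:10](c2ccco2)[CH2:1][S:2](=O)(=O)[CH2:3]1>>C[C:8](/[CH:7]=[CH:9]\[C:10](c1ccco1)=[CH2:1])=[CH2:3].O=[S:2]=O`

`C[C:8]1=[CH:7][CH:9]=[C:10](c2cc(F)cc(F)c2)[CH2:1][S:2](=O)(=O)[CH2:3]1>>C[C:8](/[CH:7]=[CH:9]\[C:10](c1cc(F)cc(F)c1)=[CH2:1])=[CH2:3].O=[S:2]=O`

Read from left to right, both reactions drawn here are of one class: each is a cheletropic loss of sulfur dioxide from a 2,7-dihydrothiepine 1,1-dioxide to a hexa-1,3,5-triene whose middle double bond is cis along the chain.

The single change between the two structures is the group on C10: the 2-furyl member carries a 2-furyl group there, the 3,5-difluorophenyl member a 3,5-difluorophenyl group. The rest of the two drawings is identical. The 2-furyl group is a five-membered ring with one oxygen atom, joined to C10 through the ring carbon next to that oxygen. The 3,5-difluorophenyl group is a benzene ring with two fluorine atoms, each meta to the ring carbon joined to C10. Each reactant is a seven-membered ring of S2, C1, C10, C9, C7, C8 and C3, with S2 bearing two oxygen atoms and lying between the methylene carbons C1 and C3. The ring holds two carbon-carbon double bonds, C10-C9 and C7-C8, and a methyl group stands on C8. In both members the bonds C1-S2 and C3-S2 break, and no bond forms between atoms that were apart. Within the carbon chain, C1-C10, C9-C7 and C8-C3 each rise to a double bond, while C10-C9 and C7-C8 each drop to a single bond. The varied group stands on C10, an atom that keeps all its neighbours, next to C1, one of the two carbons that lose their bond to S2. The products are sulfur dioxide, holding S2 and its two oxygen atoms, and an open chain running C1, C10, C9, C7, C8, C3, with the varied group on C10 and the methyl group on C8.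

The zero of both barriers is the reactant at its lowest located minimum; two barriers that lie 1.0 kcal/mol or less apart count as too close to call; both media are asked on one set of geometries, optimised in the gas phase; electronic energy and the level B3LYP-D3(BJ)/def2-SVP hold for every barrier here. For the 2-furyl member the barrier in the gas phase is 20.5 kcal/mol, for the 3,5-difluorophenyl member it is 22.7 kcal/mol, a gap of 2.2 kcal/mol with the 2-furyl member as the lower. The 2-furyl member comes to a barrier of 19.8 kcal/mol in a conductor-like polarizable continuum model of acetonitrile, the 3,5-difluorophenyl member to one of 22.6 kcal/mol, a gap of 2.8 kcal/mol with the 2-furyl member as the lower. With the change of medium the 2-furyl member's barrier moves by -0.7 kcal/mol and the 3,5-difluorophenyl member's by -0.1 kcal/mol; the gap between the two, counted as the 3,5-difluorophenyl member's barrier less the 2-furyl member's, changes from +2.2 kcal/mol to +2.8 kcal/mol, by 0.6 kcal/mol. Across 128 counted pairs of 92 reactions in this class, the median size of a barrier's move is 1.2 kcal/mol, that of a gap's move 0.3 kcal/mol; 0.6 kcal/mol or less holds for eight of ten gaps; where the gap is called in the gas phase, in 67 pairs, the order holds in the conductor-like model of acetonitrile in 61, turns in none and is too close to call in 6; the count holds this pair too. Where a further pair of the class comes in, the gap in the gas phase stands for the gap in the conductor-like model of acetonitrile, give or take 0.6 kcal/mol in eight cases of ten; against a gap's 0.3 kcal/mol, a barrier's own median move is 1.2 kcal/mol: twice as much or more; what is counted is how the change of medium carries through a pair, not the error of the continuum model. For this pair the gap's move is 0.6 kcal/mol: within the 0.6 kcal/mol of eight in ten; the order of the two holds, with the 2-furyl member the lower in the gas phase as in the conductor-like model of acetonitrile.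

How often such an estimate holds was counted on some computed cases of the class; for further cases it may hold less often.

The gas-phase barriers are better taken from ωB97M-V/def2-TZVP, which on the same geometries gives 37.7 kcal/mol for the 2-furyl member and 38.5 kcal/mol for the 3,5-difluorophenyl member. By those values the two barriers are too close to rank.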